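Read `CC(=O)c1ccc([C:5](=[CH2:1])/[CH:6]=[CH:2]\[CH3:7])cc1>>CC(=O)c1ccc(/[C:5]([CH3:1])=[CH:6]/[CH:2]=[CH2:7])cc1` from left to right: the bond H7-C1 has to be made, and the bond H7-C7 has to be broken. H7 starts on C7, the methyl carbon at the end of the chain, and it has to arrive on C1, the methylene end bonded to C5. C5 also carries the benzene ring with its acetyl group. What else must change? The drawn double bonds have to shift along the chain: C5-C1 drops to a single bond and C2-C6 drops to a single bond, while C6-C5 rises to a double bond and C7-C2 rises to a double bond. As drawn, from left to right, this step is a [1,5]-sigmatropic hydrogen shift.

What has to be known before anyone quotes a barrier for this step? To begin with, where the structures come from: the saddle point and the minima on both sides were optimised at B3LYP-D3(BJ)/def2-SVP, in gas phase, and every other level here is a single point on those geometries. How high is the step at that level? What do the other levels give for this one saddle point? And how do reactant and product lie at each of them? The level is B3LYP-D3(BJ)/def2-SVP in the gas phase, the energies are given in electronic energy and a barrier is counted from the reactant at its lowest located minimum, unless something else is named.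

At the geometry's own level, the step has a barrier of 32.6 kcal/mol at B3LYP-D3(BJ)/def2-SVP in the gas phase, in electronic energy, above the reactant at its lowest located minimum. A sceptic asks for the single points next. The first of them gives a barrier of 33.9 kcal/mol at B3LYP-D3(BJ)/6-31G(d)//B3LYP-D3(BJ)/def2-SVP in the gas phase, in electronic energy, above the reactant at its lowest located minimum. A second single point brings a barrier of 34.0 kcal/mol at B3LYP-D3(BJ)/def2-TZVP//B3LYP-D3(BJ)/def2-SVP in the gas phase, in electronic energy, above the reactant at its lowest located minimum. The remaining single point brings a barrier of 36.8 kcal/mol at ωB97M-V/def2-TZVP//B3LYP-D3(BJ)/def2-SVP in the gas phase, in electronic energy, above the reactant at its lowest located minimum.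

Now the two ends of the step. The geometry's own level has a -3.3 kcal/mol reaction energy at B3LYP-D3(BJ)/def2-SVP in the gas phase, in electronic energy, between the reactant and the product, each at its lowest located minimum. Next in the same order stands a -3.0 kcal/mol reaction energy at B3LYP-D3(BJ)/6-31G(d)//B3LYP-D3(BJ)/def2-SVP in the gas phase, in electronic energy, between the reactant and the product, each at its lowest located minimum. Then comes a -3.3 kcal/mol reaction energy at B3LYP-D3(BJ)/def2-TZVP//B3LYP-D3(BJ)/def2-SVP in the gas phase, in electronic energy, between the reactant and the product, each at its lowest located minimum. The remaining level has a -2.1 kcal/mol reaction energy at ωB97M-V/def2-TZVP//B3LYP-D3(BJ)/def2-SVP in the gas phase, in electronic energy, between the reactant and the product, each at its lowest located minimum.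

One question is left open: what separates each barrier from the one at the geometry's own level? In electronic energy in the gas phase, the change from B3LYP-D3(BJ)/def2-SVP to B3LYP-D3(BJ)/6-31G(d)//B3LYP-D3(BJ)/def2-SVP raises the barrier, counted from the reactant at its lowest located minimum, by 1.3 kcal/mol. For the next level, in electronic energy in the gas phase, the change from B3LYP-D3(BJ)/def2-SVP to B3LYP-D3(BJ)/def2-TZVP//B3LYP-D3(BJ)/def2-SVP raises the barrier, counted from the reactant at its lowest located minimum, by 1.4 kcal/mol. For the remaining level, in electronic energy in the gas phase, the change from B3LYP-D3(BJ)/def2-SVP to ωB97M-V/def2-TZVP//B3LYP-D3(BJ)/def2-SVP raises the barrier, counted from the reactant at its lowest located minimum, by 4.2 kcal/mol.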